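`Fc1c(F)c(F)c([N:5]=[N+:2]=[N-:7])c(F)c1F.FC(F)(F)C[C:4]#[CH:9]`

The question is how high the barrier of the step below stands, and how far that number differs from one level of theory to another.

The azide carries a pentafluorophenyl ring directly on N5, one end of the chain N5, N2, N7; the other end, N7, bears no substituent. In the second reactant the triple bond joins C4 and C9: C4 bears a methylene group that leads on to a trifluoromethyl group, and C9 bears a hydrogen. The step as drawn is `Fc1c(F)c(F)c([N:5]=[N+:2]=[N-:7])c(F)c1F.FC(F)(F)C[C:4]#[CH:9]>>Fc1c(F)c(F)c(-[n:5]2[n:2][n:7][cH:9][c:4]2CC(F)(F)F)c(F)c1F`. As drawn, from left to right, this step is a 1,3-dipolar cycloaddition of an azide to an alkyne. Two bonds form, N5-C4 and N7-C9. In the product the atoms N5, N2, N7, C9 and C4 make up a five-membered ring, and the group on N5 and the group on C4 stand on neighbouring ring atoms.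

The saddle point and the minima on both sides were optimised at B3LYP-D3(BJ)/def2-SVP, and each of the other levels is a single point on those geometries. How high is the barrier at the geometry's own level? What do the four single-point levels give for the same saddle point? How far does each of them stand from the geometry's own level?

The level is B3LYP-D3(BJ)/def2-SVP in the gas phase, the energies are given in electronic energy and a barrier is counted from the separated molecules, unless something else is named. In the calculation the step has a 10.2 kcal/mol barrier in electronic energy above the separated molecules at B3LYP-D3(BJ)/def2-SVP in the gas phase. The first single point changes the basis set and gives an 8.3 kcal/mol barrier in electronic energy above the separated molecules at B3LYP-D3(BJ)/6-31G(d)//B3LYP-D3(BJ)/def2-SVP in the gas phase. The second keeps the basis set of the optimisation, changes the functional and gives a 10.7 kcal/mol barrier in electronic energy above the separated molecules at PBE0-D3(BJ)/def2-SVP//B3LYP-D3(BJ)/def2-SVP in the gas phase. The third single point brings a 14.7 kcal/mol barrier in electronic energy above the separated molecules at M06-2X/6-31G(d)//B3LYP-D3(BJ)/def2-SVP in the gas phase. The fourth brings a 16.9 kcal/mol barrier in electronic energy above the separated molecules at ωB97M-V/def2-TZVP//B3LYP-D3(BJ)/def2-SVP in the gas phase.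

Now the other end of the path, the product with its closed ring. The geometry's own level gives a reaction energy that comes to -71.7 kcal/mol in electronic energy between the separate, relaxed molecules of the two sides at B3LYP-D3(BJ)/def2-SVP in the gas phase. The first two single points give a reaction energy that comes to -73.8 kcal/mol in electronic energy between the separate, relaxed molecules of the two sides at B3LYP-D3(BJ)/6-31G(d)//B3LYP-D3(BJ)/def2-SVP in the gas phase, and a reaction energy that comes to -80.2 kcal/mol in electronic energy between the separate, relaxed molecules of the two sides at PBE0-D3(BJ)/def2-SVP//B3LYP-D3(BJ)/def2-SVP in the gas phase. The remaining two give a reaction energy that comes to -76.1 kcal/mol in electronic energy between the separate, relaxed molecules of the two sides at M06-2X/6-31G(d)//B3LYP-D3(BJ)/def2-SVP in the gas phase, and a reaction energy that comes to -71.9 kcal/mol in electronic energy between the separate, relaxed molecules of the two sides at ωB97M-V/def2-TZVP//B3LYP-D3(BJ)/def2-SVP in the gas phase.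

Back at the saddle point, the last part of the question asks for the shift of each single point, in the same order. For the first, set against B3LYP-D3(BJ)/def2-SVP, B3LYP-D3(BJ)/6-31G(d)//B3LYP-D3(BJ)/def2-SVP lowers the barrier, counted from the separated molecules, by 1.9 kcal/mol; both barriers are in electronic energy in the gas phase. For the second, set against B3LYP-D3(BJ)/def2-SVP, PBE0-D3(BJ)/def2-SVP//B3LYP-D3(BJ)/def2-SVP moves the barrier, counted from the separated molecules, by 0.5 kcal/mol: the two values count as about the same; both barriers are in electronic energy in the gas phase. For the third, set against B3LYP-D3(BJ)/def2-SVP, M06-2X/6-31G(d)//B3LYP-D3(BJ)/def2-SVP raises the barrier, counted from the separated molecules, by 4.5 kcal/mol; both barriers are in electronic energy in the gas phase. For the fourth, set against B3LYP-D3(BJ)/def2-SVP, ωB97M-V/def2-TZVP//B3LYP-D3(BJ)/def2-SVP raises the barrier, counted from the separated molecules, by 6.7 kcal/mol; both barriers are in electronic energy in the gas phase.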